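In the step `CC[C:2]1=[CH:3][CH:1]=[CH:6][S:7][C:8]1(C)C>>CC[C:2](/[CH:3]=[CH:1]\[CH:6]=[S:7])=[C:8](C)C`, which bonds change between the labelled atoms, how high is the barrier, and what margin belongs on a further step of the same class?

C8, the saturated ring carbon next to sulfur, carries two methyl groups, and its other ring neighbour, C2, carries an ethyl group. C3, C1 and C6 each bear one hydrogen, and S7 bears no substituent, its two bonds being the ring bonds to C6 and C8. As drawn, from left to right, this step is a six-electron ring opening of a 2H-thiopyran, in which the bond from sulfur to the saturated ring carbon breaks, to an open-chain thiocarbonyl compound with a cis middle double bond. The reactant is a six-membered ring of five carbons and one sulfur, with the double bonds C2-C3 and C1-C6 joined by the single bond C3-C1. One bond breaks, S7-C8, and this opens the ring. C2-C3 drops to a single bond, and C1-C6 drops to a single bond. C3-C1 rises to a double bond, as do S7-C6 and C8-C2. In the open-chain product, S7 is a terminal thiocarbonyl sulfur bonded to C6 alone. C8 has lost its sulfur neighbour and now bears a double bond to C2, with two methyl groups on one end of that bond and the ethyl group and the chain on the other.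

Both barriers start from the reactant at its lowest located minimum; B3LYP-D3(BJ)/def2-SVP is the level of geometries, harmonic frequencies and energies alike; the gas is ideal, 1 atm, 298.15 K; in this class one molecule passes through the saddle point. From electronic to Gibbs free energy a barrier adds three changes: zero-point energy, thermal enthalpy, and entropy times minus the temperature. -2.0 kcal/mol: that is the correction of this step, whose barrier is 23.5 kcal/mol in electronic energy and 21.5 kcal/mol in free energy. A lone molecule gives up neither its translation nor much of its rotation on the way up, so the entropy term stays small: -0.7 kcal/mol. Over 290 counted steps of the class: a median correction of -1.6 kcal/mol, -2.0 kcal/mol to -1.2 kcal/mol for four in five; this step's correction lies at the lower end of that range. An estimate for a further step of the class: its electronic barrier with 1.6 kcal/mol taken off, give or take 0.4 kcal/mol; at least four counted steps in five bear that out. Here: 23.5 kcal/mol less 1.6 kcal/mol leaves 21.9 kcal/mol, against 21.5 kcal/mol computed: 0.4 kcal/mol apart, inside the margin. With the geometries unchanged, a better level, ωB97M-V/def2-TZVP, gives this step an electronic barrier of 32.0 kcal/mol.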